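The 2-pyridyl member is `C[C:10](=[O:8])[C:2](c1ccccn1)=[C:7]=[O:6].C[C:5]#[CH:1]>>C[c:10]1[o:8][cH:1][c:5](C)[c:7](=[O:6])[c:2]1-c1ccccn1`, and the dimethoxymethyl member is `COC(OC)[C:2](=[C:7]=[O:6])[C:10](C)=[O:8].C[C:5]#[CH:1]>>COC(OC)[c:2]1[c:7](=[O:6])[c:5](C)[cH:1][o:8][c:10]1C`. Read from left to right, both reactions drawn here are of one class: each is a [4+2] cycloaddition of an alpha-oxoketene with an alkyne to a 4H-pyran-4-one.

What stays the same in both reactions is the alkyne, propyne, and the reacting frame of its partner. In propyne, C1 is the terminal carbon, bearing hydrogen, and C5 the inner one, bearing the methyl group; C1-C5 is the triple bond. The partner in each member is a ketene with the cumulated chain C2, C7, O6, and C2 also carries an acetyl group, whose carbonyl carbon is C10 and whose oxygen is O8. The four atoms O8, C10, C2 and C7 form the chain that meets the two alkyne carbons. Two bonds form, O8-C1 and C7-C5, the same in both members, and no atom pair is parted as drawn. Across the drawing, C10-C2 rises to a double bond, O8-C10 and C2-C7 each drop to a single bond, and C1-C5 drops to a double bond.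

The one group that is changed sits on C2: a pyridine ring joined through its carbon next to the ring nitrogen in the 2-pyridyl member, and a carbon bearing one hydrogen and two methoxy groups in the dimethoxymethyl member. C2 is in neither new bond, and it is directly bonded to C7, an atom of C7-C5. Each product is a six-membered ring of five carbons and one oxygen, with a ring ketone and methyl groups on two ring carbons. In these rings, O6 stays on C7, the methyl group of propyne on C5, the methyl group of the acetyl unit on C10, and the changed group on C2, the ring carbon between C7 and C10.

No structure is optimised anew in the solvent model: the geometries are the gas-phase ones; the two barriers have one kind of zero: the separated molecules; two barriers that lie 1.0 kcal/mol or less apart count as too close to call; every barrier below is an electronic energy at B3LYP-D3(BJ)/def2-SVP. In the gas phase, the 2-pyridyl member has a barrier of 21.1 kcal/mol and the dimethoxymethyl member one of 17.9 kcal/mol, a gap of 3.2 kcal/mol with the dimethoxymethyl member as the lower. For the 2-pyridyl member the barrier in a conductor-like polarizable continuum model of acetonitrile is 23.7 kcal/mol, for the dimethoxymethyl member it is 20.7 kcal/mol; the dimethoxymethyl member's is the lower by 3.0 kcal/mol. The change from the gas phase to the conductor-like model of acetonitrile moves the 2-pyridyl member's barrier by +2.6 kcal/mol and the dimethoxymethyl member's by +2.8 kcal/mol; with its sign, as the dimethoxymethyl member's barrier less the 2-pyridyl member's, the gap reads -3.2 kcal/mol and then -3.0 kcal/mol: a move of 0.2 kcal/mol. For the 299 pairs counted in this class, which 216 reactions make up, the sizes of the moves have these medians: 2.6 kcal/mol for a barrier, 0.4 kcal/mol for a gap; for eight of ten gaps the move is 0.7 kcal/mol or less; the order that is called in the gas phase, in 196 pairs, stands in the conductor-like model of acetonitrile in 170, is turned round in 2 and is too close to call in 24; this pair is among those counted. When a further pair of the class is taken up, the gap in the gas phase stands for the gap in the conductor-like model of acetonitrile, give or take 0.7 kcal/mol in eight cases of ten; against a gap's 0.4 kcal/mol, a barrier's own median move is 2.6 kcal/mol: twice as much or more; these numbers are on the change of medium alone, not on how true the continuum model is. The gap of this pair moves by 0.2 kcal/mol, which lies within the 0.7 kcal/mol of eight in ten; the order of the two holds, with the dimethoxymethyl member the lower in the gas phase as in the conductor-like model of acetonitrile.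

How often such an estimate holds was counted on some computed cases of the class; for further cases it may hold less often.

Outside that comparison, on the same geometries, the more reliable ωB97M-V/def2-TZVP gives gas-phase barriers of 28.0 kcal/mol for the 2-pyridyl member and 25.5 kcal/mol for the dimethoxymethyl member.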